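The question is in which orientation `CC(C)/C=[S+]/[O-]` adds across the alkyne `CC#CBr`, and how high the barrier of each orientation is.

Start with the groups on the reacting atoms. In `CC(C)/[CH:9]=[S+:6]/[O-:2]` the carbon C9 carries an isopropyl group and one hydrogen and is double-bonded to the sulfur S6. S6 bears a formal positive charge and its oxygen O2 a formal negative charge. C9 and O2 are the two ends of this unit, with S6 between them. In `C[C:7]#[C:4]Br` the triple bond joins C7, which carries a methyl group, to C4, which carries the bromine.

The fork lies in which end meets which. On one path, written `CC(C)/[CH:9]=[S+:6]/[O-:2].C[C:7]#[C:4]Br>>CC(C)[C@@H:9]1[S:6][O:2][C:4](Br)=[C:7]1C`, C9-C7 forms and O2-C4 forms, giving `C[C:7]1=[C:4](Br)[O:2][S:6][C@H:9]1C(C)C`, with the bromo-bearing carbon at oxygen. On the other path C9-C4 forms and O2-C7 forms, giving `C[C:7]1=[C:4](Br)[C@H:9](C(C)C)[S:6][O:2]1`, with the bromo-bearing carbon at carbon. On both paths C9-S6 drops to a single bond and C7-C4 drops to a double bond. Each product is a ring of five atoms: one sulfur, one oxygen and three carbons.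

What should the structures alone lead one to expect? The forecaster reasoned that C9 would touch the alkyne ahead of O2. It reasoned that negative charge would then gather on the alkyne carbon still unbonded. With C9 at C7 that charge should land on C4, where the bromine should accept it through its polarizability and inductive pull. With C9 at C4 it should land on C7, and the forecaster thought that the methyl group would make matters worse. The forecaster argued that the pull of the bromine would make C7 the alkyne carbon best matched to C9. The forecaster judged that the isopropyl group would meet methyl or bromine on even terms. The forecaster expected that the path with the bromo-bearing carbon at oxygen would have the lower barrier, and it guessed a figure for the gap.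

Now the energies. Unless something else is named, an energy here is an electronic energy at ωB97M-V/def2-TZVP on geometries from B3LYP-D3(BJ)/def2-SVP in the gas phase, and a barrier is counted from the separated molecules. The blind forecast that the bromo-bearing carbon at oxygen path would have the lower barrier does not hold: the barrier in electronic energy above the separated molecules at ωB97M-V/def2-TZVP//B3LYP-D3(BJ)/def2-SVP in the gas phase on the bromo-bearing carbon at oxygen path, 24.1 kcal/mol, is higher than that on the bromo-bearing carbon at carbon path, 20.1 kcal/mol. On the size of the separation, the blind forecast of 2.0 kcal/mol for the gap by which the bromo-bearing carbon at oxygen path would lie below the other, both barriers taken in electronic energy above the separated molecules at ωB97M-V/def2-TZVP//B3LYP-D3(BJ)/def2-SVP in the gas phase, came out 6.0 kcal/mol too large.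

Seen from the calculation alone, the barrier in electronic energy above the separated molecules at ωB97M-V/def2-TZVP//B3LYP-D3(BJ)/def2-SVP in the gas phase of the bromo-bearing carbon at carbon path lies 4.0 kcal/mol below that of the bromo-bearing carbon at oxygen path. The bromo-bearing carbon at carbon path is favoured over the bromo-bearing carbon at oxygen path, of the paths computed.

The bonds at the two transition states come next. Bond orders are Wiberg bond orders in the IAO basis and charges are IAO charges, at B3LYP-D3(BJ)/def2-SVP. C9-C7 has covered 30% of the way to its product bond order at the transition state of the bromo-bearing carbon at oxygen path, and O2-C4 has covered 26% of the way to its product bond order. C9-C7 and O2-C4 are about equally far along at the transition state of the bromo-bearing carbon at oxygen path. For the rival path, C9-C4 has covered 31% of the way to its product bond order at the transition state of the bromo-bearing carbon at carbon path, and O2-C7 has covered 24% of the way to its product bond order. The transition state is early in both paths.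

The charges are the next thing to compare. The charge on C9 at the transition state of the bromo-bearing carbon at oxygen path, -0.28 e, and that at the transition state of the bromo-bearing carbon at carbon path, -0.26 e, are about the same. At oxygen the two saddle points have -0.70 e on O2 at the transition state of the bromo-bearing carbon at oxygen path and -0.72 e on O2 at the transition state of the bromo-bearing carbon at carbon path. Of the alkyne carbons, one saddle point carries -0.09 e on C7 at the transition state of the bromo-bearing carbon at oxygen path and -0.12 e on C4. The other carries -0.25 e on C4 at the transition state of the bromo-bearing carbon at carbon path and 0.06 e on C7. The forecaster's guess that negative charge would land on C7 on this path does not hold.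

Turning to the two products, the reaction energy in electronic energy between the separate, relaxed molecules of the two sides at ωB97M-V/def2-TZVP//B3LYP-D3(BJ)/def2-SVP in the gas phase on the bromo-bearing carbon at oxygen path, -55.9 kcal/mol, is higher than that on the bromo-bearing carbon at carbon path, -59.8 kcal/mol. For comparison with the barriers above, the barrier in electronic energy above the separated molecules at B3LYP-D3(BJ)/def2-SVP in the gas phase on the bromo-bearing carbon at oxygen path, 14.0 kcal/mol, is higher than that on the bromo-bearing carbon at carbon path, 9.5 kcal/mol.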